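`[CH2:10]1[CH2:7][N:8]([C@@H:5]([c:3]2ccccc2)[CH2:4][N:1]1[CH3:9])[C:6](=[O:2])NC1CCN(CC1)Cc1ccn(c1)-c1ccc(cc1)C(F)(F)F`

A benzene ring bearing a trifluoromethyl group is bonded through its para carbon to the nitrogen of a pyrrole; a methylene joins that pyrrole to the nitrogen of a piperidine, and the piperidine carbon opposite that nitrogen carries a urea whose far nitrogen, N8, lies in a piperazine ring.

`[CH2:10]1[CH2:7][N:8]([C@@H:5]([c:3]2ccccc2)[CH2:4][N:1]1[CH3:9])[C:6](=[O:2])NC1CCN(CC1)Cc1ccn(c1)-c1ccc(cc1)C(F)(F)F`

A neural network potential named OrbMol v2 yielded coordinates and energies. The moving part is the piperazine, traced as C10-C7-N8-C5-C4-N1 and closed by the bond N1-C10. No bond forms or breaks: this is a piperazine ring leaving its chair. Three groups sit on this ring. C5 holds a phenyl ring through C3 and is the sole stereocentre of the ring; N1 holds the methyl carbon C9; N8 holds the carbonyl carbon C6, which bears O2 and leads on to the nitrogen attached to the piperidine. C4, C7 and C10 are methylene carbons. The drawing gives these connections and the configuration at C5, and it leaves the shape of the ring open. Which way do C3 and C9 point in the starting chair? Does that arrangement settle which chair lies lower? What form does the ring reach, and how deep is its pucker along the path? Does N8 keep its bonds in one plane, and does the urea stay aligned with it?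

C3 on C5 is axial and C9 on N1 is equatorial in the starting chair. A chair with an axial group need not be the lower of the ring's two chairs. A chair stands at the start and a boat-like form at the end. At the top of the barrier the total pucker of the ring comes to 0.61 Å; it is 0.55 Å in the chair and 0.72 Å in the boat-like form. At the top of the barrier the total of the bond angles around N8 comes to 360°; it is about 355° in the chair and about 360° in the boat-like form. At the top of the barrier the twist about N8-C6 (zero when flat) comes to about 5°.

Barriers start from the starting form, in gas-phase electronic energy. The path from the chair passes through a saddle point 7.2 kcal/mol above the start. The barrier belongs to a single initial conformer. Counted from the start, the final form is 5.4 kcal/mol higher. The boat-like form faces a barrier of 1.8 kcal/mol for the way back. The potential imitates ωB97M-V/def2-TZVPD. These energies belong to the single path traced from the chair. This is the first leg of a ring inversion; the way on to the other chair was not computed.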